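Which atoms make up the ring in which the bonds change? In `C[C:2](=O)[CH2:9]/[N:4]=[C:8](\C)N>>C[C:2](=O)[C@:8](C)(N)[N:4]=[CH2:9]` they are C2, C8, N4 and C9, a ring of four atoms at the saddle point.

A carbon-carbon bond forms, a carbon-carbon bond breaks, a carbon-nitrogen single bond becomes a double bond and a carbon-nitrogen double bond becomes a single bond: this step and the other members of its class, steps that start from one molecule, taken from two public data sets and computed anew, share this pattern of bonds. The class takes in which changing bonds share an atom and leaves out all else in a structure; in size the members go up to 10 non-hydrogen atoms.

What is the reactant? It is one open-chain molecule, an amidine. C8 carries a methyl group and an amino group and is double-bonded to N4. N4 is singly bonded to the methylene carbon C9. C9 carries the ketone carbon C2, and C2 bears the carbonyl oxygen and a methyl group of its own.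

Which bonds change at these atoms? The bond C2-C8 forms, and C9-C2 breaks. C9-N4 rises to a double bond, and C8-N4 drops to a single bond. C2 is the atom shared by the bond that forms and the bond that breaks; N4 is the atom shared by the two bonds whose order changes.

What is new in the product? C8 now bears four different groups: methyl, amino, the acetyl group through C2, and N4, and it is drawn as a stereocentre of one configuration. C9 is now a methylene end, double-bonded to N4 and joined to no other non-hydrogen atom.

The two barriers are taken from the minimum at the reactant end of the path; one level serves throughout, B3LYP-D3(BJ)/def2-SVP in the gas phase, for geometries and harmonic frequencies too; in this class one molecule passes through the saddle point. No vibration is ever at rest; what all of them keep at absolute zero is the zero-point energy, and its change enters the barrier. The electronic barrier of this step, 76.8 kcal/mol, becomes 74.3 kcal/mol with zero-point energy: the correction amounts to -2.5 kcal/mol. Among 139 steps of this class the correction runs from -3.7 kcal/mol to -1.7 kcal/mol in four cases of five, with -2.6 kcal/mol as its median; the step told here lies inside that range. The rule to carry over: electronic barrier less 2.6 kcal/mol gives the barrier with zero-point energy, within 1.1 kcal/mol for at least four in five counted steps. Here: 76.8 kcal/mol less 2.6 kcal/mol leaves 74.2 kcal/mol, against 74.3 kcal/mol computed: 0.1 kcal/mol apart, inside the margin.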